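`N#C[C:8]#[C:5][CH2:4][S:1][CH:3]=[CH2:6]`

A cyano group sits on C8, and C8 shares a triple bond with C5. C5 is joined to the methylene carbon C4, and C4 is bonded to S1. S1 also carries a vinyl group, made up of C3 and its methylene end C6. The step as drawn is `N#C[C:8]#[C:5][CH2:4][S:1][CH:3]=[CH2:6]>>N#C[C:8]([CH2:6][CH:3]=[S:1])=[C:5]=[CH2:4]`. The step drawn here, read from left to right, is a propargyl Claisen-type [3,3]-sigmatropic rearrangement to an allene. C6-C8 forms and S1-C4 breaks. In the drawn structures C3-S1 rises to a double bond, C4-C5 rises to a double bond, C5-C8 drops from a triple to a double bond and C6-C3 drops to a single bond. The reacting atoms S1, C3, C6, C8, C5 and C4 form a ring of six atoms at the transition state.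

From the structures the forecaster mistakenly expected the cyano group to make C8 the electrophilic end of the alkyne, when in fact it makes the far carbon, C5, the electrophilic end. The vinyl sulfide should be electron rich at C6 and should be a good nucleophilic partner. Taking C8 as the electrophile, the forecaster reasoned that this pairing would pull C6-C8 ahead of S1-C4. The forecaster argued that S1-C4 would be long and weak and would lower the barrier, and it thought that the emerging allene would push the barrier back up. The forecaster inferred a figure for the barrier from that balance. The forecaster reasoned that the electrons would shift around the ring in one motion. It expected no intermediate and a single continuous stage. The transition state should sit roughly midway between reactant and product, and the forecaster judged it central.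

The setting, unless another is named: electronic energy, B3LYP-D3(BJ)/def2-SVP, the gas phase, with a barrier measured from the minimum at the reactant end of the path. Bond orders are Wiberg bond orders in the IAO basis.

Where does the transition state lie? The transition state comes at 47% of the stretch of the path in which the bonds change. The atoms to look at there are C6, C8, S1 and C4: the point at 47% of the stretch of the path in which the bonds change has an electronic energy at B3LYP-D3(BJ)/def2-SVP in the gas phase of 22.6 kcal/mol above the minimum at the reactant end of the path, with 2.11 Å for C6-C8 (bond order 0.38), 2.32 Å for S1-C4 (0.45). The climb comes out as a barrier of 28.0 kcal/mol at ωB97M-V/def2-TZVP//B3LYP-D3(BJ)/def2-SVP in the gas phase, in electronic energy, above the minimum at the reactant end of the path. The path's own barrier is a barrier of 22.6 kcal/mol at B3LYP-D3(BJ)/def2-SVP in the gas phase, in electronic energy, above the minimum at the reactant end of the path. The blind forecast of 26.0 kcal/mol for the barrier in electronic energy above the minimum at the reactant end of the path at B3LYP-D3(BJ)/def2-SVP in the gas phase was 3.4 kcal/mol too high. On the position of the saddle point, the blind forecast that the transition state would be central holds: at the transition state the two forming and breaking bonds stand, on average, at 46% of their change in bond order; under 40% counts as early and over 60% as late, so it is central; the per cent of the stretch measures something else, the place on the way.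

Do C6-C8 and S1-C4 change together or one after the other? C6-C8 is half changed at 52% of the stretch of the path in which the bonds change, and S1-C4 is half changed at 45% of that stretch. The blind forecast that C6-C8 would change before S1-C4 along the path has the numbers leaning against it: they put S1-C4 ahead, though not by enough on every measure for a firm call. The forecast that the path would run in one stage holds: along the path the bonds change in one stage.

Then the atoms to look at are again C6, C8, S1 and C4: the point at 74% of the stretch of the path in which the bonds change has an electronic energy at B3LYP-D3(BJ)/def2-SVP in the gas phase of 10.8 kcal/mol above the minimum at the reactant end of the path, with 1.67 Å for C6-C8 (bond order 0.83), 2.55 Å for S1-C4 (0.15). The point at 74% of that stretch is not the path's end: its energy stands 15.5 kcal/mol above the minimum at the product end of the path. The step carries a -4.7 kcal/mol reaction energy at B3LYP-D3(BJ)/def2-SVP in the gas phase, in electronic energy, between the minima at the two ends of the path.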